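In the ring of `CC(C)(C)[C:2]1=[C:7](Cl)[C:1](=O)[C:6](=[O:4])[N:3]1C`, a methyl group sits on N3, a tert-butyl group on C2 and a chlorine on C7, while C1 and C6 each carry a carbonyl oxygen, the one on C6 being O4. C2 and C7 share the ring's carbon-carbon double bond, and C6 stands between N3 and C1. Drawn in full, the step is `CC(C)(C)[C:2]1=[C:7](Cl)[C:1](=O)[C:6](=[O:4])[N:3]1C>>CC(C)(C)/[C:2](=[N:3]\C)[C:7](Cl)=[C:1]=O.[C-:6]#[O+:4]`. As drawn, from left to right, this step is a loss of carbon monoxide from a pyrrole-2,3-dione to an imidoylketene. As drawn, N3-C6 and C6-C1 break, so C6 leaves with O4. In the open-chain product N3-C2 rises to a double bond, C1-C7 rises to a double bond and C7-C2 drops to a single bond, while in the carbon monoxide C6-O4 rises to a triple bond.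

The forecaster reasoned that the link between two carbonyl carbons would be inherently weak. N3-C6 was thought to be an amide bond reinforced by donation from the nitrogen lone pair. The forecaster expected C6-C1 to break first and N3-C6 to release only once the lone pair could be redirected into the new imine. The forecaster reasoned that one bond would be largely broken at the transition state while the other would complete afterwards. It concluded that the path should pass a single saddle in two distinct stages. The forecaster expected a central transition state.

Unless the sentence names something else, read every energy as electronic energy at B3LYP-D3(BJ)/def2-SVP in the gas phase and every barrier as measured from the minimum at the reactant end of the path. Throughout, the bond orders are of Wiberg's kind, in the IAO basis and the charges are IAO charges. For N3-C6 and C6-C1, the point at 26% of the stretch of the path in which the bonds change has an electronic energy at B3LYP-D3(BJ)/def2-SVP in the gas phase of 38.2 kcal/mol above the minimum at the reactant end of the path, with 1.72 Å for N3-C6 (bond order 0.72), 1.91 Å for C6-C1 (0.62).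

Where does the transition state lie? 62% of the stretch of the path in which the bonds change lies before the transition state. The blind forecast that the transition state would be central does not hold: at the transition state the two breaking bonds stand, on average, at 78% of their change in bond order; under 40% counts as early and over 60% as late, so it is late; the per cent of the stretch measures something else, the place on the way. Does one of the breaking bonds change ahead of the other? The blind forecast that C6-C1 would change before N3-C6 along the path stays open: the calculation does not settle it. On the shape of the path, the forecast that the path would run in two stages does not hold: along the path the bonds change in one stage.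

How high is the climb? The calculation offers a barrier that comes to 52.2 kcal/mol in electronic energy above the minimum at the reactant end of the path at ωB97M-V/def2-TZVP//B3LYP-D3(BJ)/def2-SVP in the gas phase. The path's own profile has a barrier that comes to 55.1 kcal/mol in electronic energy above the minimum at the reactant end of the path at B3LYP-D3(BJ)/def2-SVP in the gas phase. The blind forecast of 33.0 kcal/mol for the barrier in electronic energy above the minimum at the reactant end of the path at B3LYP-D3(BJ)/def2-SVP in the gas phase turned out 22.1 kcal/mol too low.

Looking again at N3-C6 and C6-C1, the point at 98% of the stretch of the path in which the bonds change has an electronic energy at B3LYP-D3(BJ)/def2-SVP in the gas phase of 51.4 kcal/mol above the minimum at the reactant end of the path, with 2.52 Å for N3-C6 (bond order 0.11), 2.75 Å for C6-C1 (0.03). The path goes on beyond the point at 98% of that stretch: the energy there is still 7.0 kcal/mol above the minimum at the product end of the path. The step as drawn has a reaction energy that comes to 44.4 kcal/mol in electronic energy between the minima at the two ends of the path at B3LYP-D3(BJ)/def2-SVP in the gas phase. B3LYP-D3(BJ)/def2-SVP puts this step's reaction energy too high: on the same geometries ωB97M-V/def2-TZVP gives +36.5 kcal/mol.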